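How high is the barrier for this step, and how much does the number differ from level to level?

Let us begin with the bonds in the reaction as drawn, `C[C:8](=[S:1])[O:7][c:2]1ccccc1-c1ccc(Br)cc1>>C[C:8]([S:1][c:2]1ccccc1-c1ccc(Br)cc1)=[O:7]`: C2-S1 forms and C2-O7 breaks. The step drawn here, read from left to right, is a 1,3 shift of an aryl group from oxygen to sulfur in O-aryl thiono compounds. Now read the two structures side by side. C2 is a ring carbon, and the ring carbon beside it carries a phenyl ring with a bromine on it. C8 holds a methyl group on both sides of the arrow. On the left, S1 is double-bonded to C8, and O7 links C8 to C2. On the right, S1 links C8 to C2, and O7 is double-bonded to C8. So O7-C8 rises to a double bond and C8-S1 drops to a single bond.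

The saddle point and the minima on both sides were optimised at B3LYP-D3(BJ)/def2-SVP, and every other level here is a single point on those geometries. What follows is electronic energy at B3LYP-D3(BJ)/def2-SVP in the gas phase, with each barrier counted from the reactant at its lowest located minimum, wherever nothing else is named. What does it cost to reach the saddle point? What do the other levels give? And how far does each one stand from the geometry's own level?

The calculation gives a 42.0 kcal/mol barrier at B3LYP-D3(BJ)/def2-SVP in the gas phase, in electronic energy, above the reactant at its lowest located minimum. A single point with another basis set yields a 41.5 kcal/mol barrier at B3LYP-D3(BJ)/6-31G(d)//B3LYP-D3(BJ)/def2-SVP in the gas phase, in electronic energy, above the reactant at its lowest located minimum. The next basis set brings a 40.1 kcal/mol barrier at B3LYP-D3(BJ)/def2-TZVP//B3LYP-D3(BJ)/def2-SVP in the gas phase, in electronic energy, above the reactant at its lowest located minimum. Turning to other functionals, we meet a 47.1 kcal/mol barrier at M06-2X/def2-TZVP//B3LYP-D3(BJ)/def2-SVP in the gas phase, in electronic energy, above the reactant at its lowest located minimum. The next single point returns a 44.3 kcal/mol barrier at ωB97M-V/def2-TZVP//B3LYP-D3(BJ)/def2-SVP in the gas phase, in electronic energy, above the reactant at its lowest located minimum. The last of the barriers is a 44.6 kcal/mol barrier at ωB97X-D/def2-TZVP//B3LYP-D3(BJ)/def2-SVP in the gas phase, in electronic energy, above the reactant at its lowest located minimum.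

Now the two ends of the path, in the same order. The geometry's own level gives a reaction energy of -10.1 kcal/mol at B3LYP-D3(BJ)/def2-SVP in the gas phase, in electronic energy, between the reactant and the product, each at its lowest located minimum. Next stands a reaction energy of -9.2 kcal/mol at B3LYP-D3(BJ)/6-31G(d)//B3LYP-D3(BJ)/def2-SVP in the gas phase, in electronic energy, between the reactant and the product, each at its lowest located minimum. Then comes a reaction energy of -12.4 kcal/mol at B3LYP-D3(BJ)/def2-TZVP//B3LYP-D3(BJ)/def2-SVP in the gas phase, in electronic energy, between the reactant and the product, each at its lowest located minimum. The other functionals give a reaction energy of -9.7 kcal/mol at M06-2X/def2-TZVP//B3LYP-D3(BJ)/def2-SVP in the gas phase, in electronic energy, between the reactant and the product, each at its lowest located minimum. After that we have a reaction energy of -11.1 kcal/mol at ωB97M-V/def2-TZVP//B3LYP-D3(BJ)/def2-SVP in the gas phase, in electronic energy, between the reactant and the product, each at its lowest located minimum. The list closes with a reaction energy of -11.7 kcal/mol at ωB97X-D/def2-TZVP//B3LYP-D3(BJ)/def2-SVP in the gas phase, in electronic energy, between the reactant and the product, each at its lowest located minimum.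

Finally, set each barrier beside the one from the geometry's own level, beginning with the basis sets. In electronic energy in the gas phase, the change from B3LYP-D3(BJ)/def2-SVP to B3LYP-D3(BJ)/6-31G(d)//B3LYP-D3(BJ)/def2-SVP moves the barrier, counted from the reactant at its lowest located minimum, by 0.5 kcal/mol: the two values count as about the same. For the next basis set, in electronic energy in the gas phase, the change from B3LYP-D3(BJ)/def2-SVP to B3LYP-D3(BJ)/def2-TZVP//B3LYP-D3(BJ)/def2-SVP lowers the barrier, counted from the reactant at its lowest located minimum, by 1.9 kcal/mol. Then come the other functionals, and here in electronic energy in the gas phase, the change from B3LYP-D3(BJ)/def2-SVP to M06-2X/def2-TZVP//B3LYP-D3(BJ)/def2-SVP raises the barrier, counted from the reactant at its lowest located minimum, by 5.1 kcal/mol. Next, in electronic energy in the gas phase, the change from B3LYP-D3(BJ)/def2-SVP to ωB97M-V/def2-TZVP//B3LYP-D3(BJ)/def2-SVP raises the barrier, counted from the reactant at its lowest located minimum, by 2.3 kcal/mol. And for the last level, in electronic energy in the gas phase, the change from B3LYP-D3(BJ)/def2-SVP to ωB97X-D/def2-TZVP//B3LYP-D3(BJ)/def2-SVP raises the barrier, counted from the reactant at its lowest located minimum, by 2.6 kcal/mol.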